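`[Pd+:6]([c:3]1c2c(S(N=C(N2)NC2(CC2)C)(=O)=O)sc1)(<-[P:1](C(C)(C)C)(c1ccccc1-c1ccccc1)C(C)(C)C)<-[OH:2][B-:5]([c:4]1ccc(cc1)F)(O)O>>[Pd:6]([c:3]1c2NC(NC3(CC3)C)=NS(=O)(=O)c2sc1)(<-[OH:2][B:5](O)O)([c:4]1ccc(F)cc1)<-[P:1](c1ccccc1-c1ccccc1)(C(C)(C)C)C(C)(C)C`

I start at the fluorine and walk across the benzene ring to C4. C4 is bonded to B5. B5 carries hydroxyl groups and O2, and O2 gives both electrons to Pd6. That brings me to the metal. OrbMol v2, a neural network potential, gave the geometries and energies. On the other side of Pd6 sits C3, a thiophene carbon. That thiophene is fused to a ring holding a sulfonyl group and a carbon between nitrogens. That carbon bears an amino group, and the amino nitrogen holds a cyclopropane ring with a methyl group on it. Pd6 carries biphenylyl di-tert-butylphosphine through P1.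

I look across the arrow. C3, P1 and O2 all stay on Pd6 in the end drawing. The charges go: the start has a plus on Pd6 and a minus on B5, and the end carries neither. Which group moves? C4 leaves B5 for Pd6. What happens here is an aryl transfer from boron to palladium (a transmetalation).

Now I ask what the drawing leaves open. Does it give the whole start? The drawing leaves it out, but C4 bridges B5 and Pd6 from the start. How do the atoms on Pd6 sit at the top of the path? At the transition state the four atoms on Pd6 pair off, C4 across from P1 and O2 across from C3. How far has the aryl group travelled by then? Pd6-C4 reads 2.14 Å at the transition state, against 2.33 Å in the form it leaves and 2.02 Å in the form it reaches. C4-B5 goes from 1.65 Å in the form it leaves to 2.02 Å at the transition state. What does the angle between the carbons do? The angle C3-Pd6-C4 reads 86° at the transition state, against 102° in the form it leaves and 82° in the form it reaches. And the line through the metal? The angle P1-Pd6-C4 goes from 177° at the transition state to 175° in the form it reaches. What shape does boron take as the carbon departs? At the transition state the total of the angles between the oxygens at B5 comes to 343°; it is 328° in the form it leaves and 360° in the form it reaches. What about the atoms that stay on the metal? In the form it leaves Pd6-O2 is 2.11 Å, at the transition state 2.15 Å. At the transition state Pd6-P1 comes to 2.35 Å; it is 2.29 Å in the form it leaves and 2.46 Å in the form it reaches. The potential was trained to reproduce ωB97M-V/def2-TZVPD.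

I turn to the energies. Gas-phase electronic energy is meant, and barriers count from the first minimum. The step takes a climb of 10.9 kcal/mol to the saddle point. Only one starting conformer was followed. The step ends 2.1 kcal/mol below its start. That leaves a return barrier of 13.0 kcal/mol. This is one step of the cycle, from a complex taken as formed.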